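How high is the barrier of the single step drawn below?

As drawn, the step is `C[CH:4](C)[c:9]1ccc(C(=O)NNC(=O)c2ccc(O)cc2)cc1.O=C1c2ccccc2C(=O)[N:7]1[O:3]>>C[C:4](C)[c:9]1ccc(C(=O)NNC(=O)c2ccc(O)cc2)cc1.O=C1c2ccccc2C(=O)[N:7]1[OH:3]`

In kind, the step is a hydrogen atom transfer to the phthalimide N-oxyl radical.

Which bonds have to change? In the reactants H4 is bonded to C4, and in the products the former H4 is bonded to O3. The C4-H4 bond breaks and the H4-O3 bond forms. The unpaired electron is drawn on O3 in the reactants and on C4 in the products.

Which groups stand on the reacting atoms? In the reactants C4 is bonded to H4, to two methyl groups and to the ring carbon C9; in the products it keeps those three carbon neighbours alone. The benzene ring of C9 bears a carbonyl group para to C9. From that carbonyl group a chain of two linked nitrogens and a second carbonyl group runs on to a benzene ring with a hydroxyl group. On the other side, O3 is bonded to N7, and N7 stands between two carbonyl groups. The phthalimide oxyl has a five-membered ring fused to a benzene ring.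

Where does H4 stand between C4 and O3 at the saddle point? The computed structure shows lengths of 1.27 Å for H4-O3 and 1.29 Å for C4-H4 at the saddle point. On either side of it stand C4-H4 at 1.09 Å at the reactant end of the path and H4-O3 at 0.97 Å at the path's product end.

What do the two bonds beside the moving hydrogen look like in the same three pictures? The carbon side shows C4-C9 of length 1.51 Å at the path's start, C4-C9 at 1.48 Å at the saddle point and C4-C9 at 1.42 Å at the product end of the path. The oxygen side has N7-O3 measuring 1.25 Å at the reactant end of the path, N7-O3 at 1.32 Å in the transition structure and N7-O3 at 1.36 Å at the product end.

How high is the barrier, then, and where does the step finish? For the energies of this step, values are gas-phase electronic energy, counted from the partners' complex. Both geometries and energies rest on a neural network potential named OrbMol v2. The potential mimics ωB97M-V/def2-TZVPD. Each electronic energy carries a correction from a small network taught on like steps at the potential's target DFT level. For the hydrogen transfer the calculation gives a 20.6 kcal/mol barrier. The step closes with a 3.1 kcal/mol reaction energy from start to end of the path, the products staying together as one complex. The start is one located arrangement of the partners, in one conformer, which need not be the lowest. Zero-point energy is not part of the electronic energies, and a hydrogen moves in this step.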